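On the alkene side of `C[C:4](C)=[CH:9]C1OCCO1.C[C:3](=[O:1])[O:5][OH:7]>>C[C:4]1(C)[C@@H:9](C2OCCO2)[O:7]1.C[C:3]([OH:1])=[O:5]`, C4 carries two methyl groups, and C9 carries one hydrogen and a dioxolane ring. On the peracid side, O7 holds H7 and is bonded to O5. O5 sits on C3, which also carries a methyl group and the carbonyl oxygen O1.

As drawn, C4-O7 and C9-O7 form, O7-O5 and O7-H7 break, and H7-O1 forms. C4-C9 drops to a single bond, O5-C3 rises to a double bond, and C3-O1 drops to a single bond.

The step drawn here, read from left to right, is an epoxidation of an alkene by a peracid (the Prilezhaev reaction).

The forecaster reasoned that the two methyl groups on C4 would make the alkene electron rich and would lower the barrier. The forecaster judged that the dioxolane ring on C9 would offset part of that effect. It thought this peracid would be a weak one and would give a barrier a little above that of a stronger peracid. The forecaster expected a strongly exothermic step because a weak oxygen-oxygen bond and a carbon-carbon pi bond would give way to two strong carbon-oxygen bonds.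

Now the height of the climb. The setting, unless another is named: electronic energy, ωB97M-V/def2-TZVP//B3LYP-D3(BJ)/def2-SVP, the gas phase, with a barrier measured from the separated molecules. The calculation arrives at a barrier of 19.2 kcal/mol in electronic energy above the separated molecules at ωB97M-V/def2-TZVP//B3LYP-D3(BJ)/def2-SVP in the gas phase. The blind forecast of 15.0 kcal/mol for the barrier in electronic energy above the separated molecules at ωB97M-V/def2-TZVP//B3LYP-D3(BJ)/def2-SVP in the gas phase turned out 4.2 kcal/mol too low.

The other starting point is the complex that the two partners form. This starting point yields a barrier of 26.6 kcal/mol in electronic energy above the complex of the two partners at ωB97M-V/def2-TZVP//B3LYP-D3(BJ)/def2-SVP in the gas phase. The two zeros also stand apart on the geometry's own level. Counted from the complex of the two partners the barrier in electronic energy at B3LYP-D3(BJ)/def2-SVP in the gas phase is 12.7 kcal/mol higher than counted from the separated molecules. One caution: in a basis of this size each partner borrows the other's basis functions once the two are close, which lowers the complex and the transition state by a few kcal/mol against the separated molecules (basis-set superposition).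

Next, keep the structures and change the method. With the saddle point and the minima on both sides kept as optimised at B3LYP-D3(BJ)/def2-SVP, the barrier in electronic energy above the separated molecules in the gas phase comes to 4.8 kcal/mol at B3LYP-D3(BJ)/def2-SVP, 9.3 kcal/mol at PBE0-D3(BJ)/def2-SVP, 15.8 kcal/mol at ωB97X-D/6-311+G(d,p) and 19.2 kcal/mol at ωB97M-V/def2-TZVP. Taken one at a time, from B3LYP-D3(BJ)/def2-SVP to PBE0-D3(BJ)/def2-SVP//B3LYP-D3(BJ)/def2-SVP the barrier, counted from the separated molecules, rises by 4.5 kcal/mol; both barriers are in electronic energy in the gas phase. Likewise, from B3LYP-D3(BJ)/def2-SVP to ωB97X-D/6-311+G(d,p)//B3LYP-D3(BJ)/def2-SVP the barrier, counted from the separated molecules, rises by 11.0 kcal/mol; both barriers are in electronic energy in the gas phase.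

Last comes where the step leads. The path ends with a reaction energy of -56.2 kcal/mol in electronic energy between the minima at the two ends of the path at ωB97M-V/def2-TZVP//B3LYP-D3(BJ)/def2-SVP in the gas phase. The geometry's own level shows a reaction energy of -54.9 kcal/mol in electronic energy between the minima at the two ends of the path at B3LYP-D3(BJ)/def2-SVP in the gas phase. Next comes a reaction energy of -53.2 kcal/mol in electronic energy between the separate, relaxed molecules of the two sides at ωB97M-V/def2-TZVP//B3LYP-D3(BJ)/def2-SVP in the gas phase. The blind forecast of -50.0 kcal/mol for the reaction energy in electronic energy between the separate, relaxed molecules of the two sides at ωB97M-V/def2-TZVP//B3LYP-D3(BJ)/def2-SVP in the gas phase turned out 3.2 kcal/mol too high.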